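The structure is `C[C@H]([O:5]c1cccc(F)c1F)[C:7]([NH:1][c:6]1cc2nc(-c3ccc(O)cc3)oc2c[cH:3]1)=[O:4]`. At the far end of the drawing, a benzene ring with a hydroxyl group is attached to the carbon lying between the nitrogen and the oxygen of a benzoxazole. The benzene ring of that fused system carries C6, and C6 holds the amide nitrogen N1. N1 bears H1 and is bonded to the carbonyl carbon C7, which bears O4. Beyond C7 lies a carbon with a methyl group and the ether oxygen O5, and O5 leads to a benzene ring with fluorine atoms on neighbouring carbons. The motion is a rotation around the carbon-nitrogen bond of an N-aryl amide. Around the C7-N1 bond, O4 and the ether-bearing carbon sit on C7, while H1 and C6 sit on N1. The neural network potential OrbMol v2 supplied both geometries and energies. The drawing leaves several questions open. Which atom stands beside O4 at each end of the motion? How far does the C7-N1 bond stretch, and does N1 keep its shape on the way? Does the contact between H1 and O5 survive? Does the benzoxazole stay still while the amide turns? What does the passage cost?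

In the starting form C6 stands on the side of O4, and in the final form H1 does. The dihedral angle O4-C7-N1-H1 is about 180° in the starting form, 100° at the top of the barrier and about -5° in the final form. At the top of the barrier the torsion O4-C7-N1-C6 comes to -123°; it is about -5° in the starting form and about -175° in the final form. At the top of the barrier C6 and H1 straddle the carbonyl plane and lean away from O4. C7-N1 runs from 1.36 Å through 1.43 Å at the top of the barrier to 1.36 Å. The sum of the three bond angles at N1 goes from 360° in the starting form to about 345° at the top of the barrier and to 360° in the final form. C7-O4 measures 1.20 Å at the top of the barrier, against 1.21 Å in the starting form and 1.22 Å in the final form. In the starting form H1···O5 is 2.2 Å, at the top of the barrier 3.2 Å, in the final form 3.9 Å. The group joined through N1-C6 turns as well. The departure from flat about N1-C6 goes from about 10° through about 55° at the top of the barrier to about 80°. The potential was fitted to ωB97M-V with def2-TZVPD. The energies come next, read along the path from the first form to the last. Barriers start from the starting minimum, in gas-phase electronic energy, if nothing else is said. The path crosses a saddle point 15.9 kcal/mol above the start in electronic energy, and the same crest presents a barrier of 15.7 kcal/mol in free energy at 298 K, low modes after Grimme. The path was followed from a single initial conformer. The step ends 1.7 kcal/mol above its start in electronic energy. In free energy at 298 K, end minus start is 2.3 kcal/mol. The profile also gives a barrier of 14.2 kcal/mol in electronic energy for the way back. Only one of the two ways over the top was followed.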